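On the ketene side, `O=[C:4]=[C:9](Cl)Cl`, two chlorine atoms sit on C9, and its neighbour C4 carries the oxygen atom through a double bond. On the alkyne side, `CC(C)(C(=O)C(F)(F)F)[C:7]#[CH:2]`, C2 is the terminal carbon and bears one hydrogen atom, while C7 bears an unlabelled carbon that holds two methyl groups and a carbonyl group, whose carbon in turn holds a trifluoromethyl group. The product is `CC(C)(C(=O)C(F)(F)F)[C:7]1=[CH:2][C:4](=O)[C:9]1(Cl)Cl`. The step drawn here, read from left to right, is a [2+2] cycloaddition of a ketene with an alkyne to a cyclobutenone. Two bonds form, C9-C7 and C4-C2, and each joins a carbon of the ketene to a carbon of the alkyne. No bond is gone outright: C9-C4, double in the ketene, drops to a single bond, and C2-C7, triple in the alkyne, stands as a double bond in the product. The product holds a four-membered ring, all of its atoms carbon. Read by their substituents, the new bonds join C9, with its two chlorine atoms, to C7, with its carbon substituent, and C4, with its oxygen atom, to C2, with its hydrogen atom. The product has two carbonyl groups, one at C4 in the ring and one in the substituent on C7, where the trifluoromethyl group stands. Both levels are run on one set of geometries, from B3LYP-D3(BJ)/def2-SVP; the comparison is of electronic energies in the gas phase; by reaction energy is meant the difference between the separate, relaxed molecules of the two sides. At M06-2X/def2-TZVP this step's reaction energy is -52.7 kcal/mol; at ωB97M-V/def2-TZVP it is -56.5 kcal/mol; the shift is -3.8 kcal/mol. Within the class, over 108 counted steps, the shift has a median of -3.8 kcal/mol, eight of ten from -4.7 kcal/mol to -2.8 kcal/mol; this step, one of those counted, lies inside that span. On a further step of the class, the estimate of the reaction energy at ωB97M-V/def2-TZVP is the value at M06-2X/def2-TZVP less 3.8 kcal/mol, with a margin of 1.0 kcal/mol, that span's farthest reach from its median; that margin is on the change of level alone. On this step -52.7 kcal/mol less 3.8 kcal/mol gives -56.5 kcal/mol, which is the value computed at ωB97M-V/def2-TZVP to the tenth; the rule aside, 3.8 kcal/mol separates the value at M06-2X/def2-TZVP from the value at ωB97M-V/def2-TZVP.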